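In `Fc1ccc([C:6]#[N+:2][CH2-:7])cc1.[CH:4]#[CH:9]>>Fc1ccc([C:6]2=[N:2][CH2:7][CH:9]=[CH:4]2)cc1`, C6 carries a para-fluorophenyl group and is bound to N2, N2 is bound to the methylene end C7, and C4 and C9 each carry a single hydrogen. The step drawn here, read from left to right, is a 1,3-dipolar cycloaddition of a nitrile ylide to an alkyne. Partner A is `[CH2-:7][N+:2]#[C:6]c1ccc(F)cc1`, which bears N2, C6 and C7, and partner B is `[CH:4]#[CH:9]`, which bears C4 and C9. Partner B bears nothing but its two hydrogens, so the one group on or next to the reacting atoms is the aryl group on C6. Two bonds form, C6-C4 and C7-C9. C4-C9 is drawn triple in partner B and double in the product, and C6-N2 is drawn triple in partner A and double in the product. The product is a five-membered ring of four carbons and one nitrogen. The aryl group stays on C6 in the product. For the discussion of these bonds, the charges are IAO charges and the bond orders are of Wiberg's kind, in the IAO basis, at B3LYP-D3(BJ)/def2-SVP. As drawn, N2 carries a formal positive charge and C7 a formal negative charge.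

The blind forecaster reasoned that a dipole of high energy with a high-lying occupied orbital would react readily even with an unactivated alkyne. It also expected some cost from the two fragments locking into the ring. It reasoned that partner B was unpolarized, so any asymmetry would have to come from partner A. It expected C7 to carry the largest coefficient in the occupied frontier orbital of the dipole and to reach toward C9 ahead of C6. It thought the aryl group would draw charge away from C6 and shield it. C7-C9 should thus stand further along than C6-C4 and be appreciably shorter at the transition state.

How long are the two forming bonds at the transition state? The optimised structure has C6-C4 at 2.47 Å and C7-C9 at 2.49 Å at the transition state. The forecast of 2.50 Å for C6-C4 turned out 0.03 Å too long, which counts as a hit. At the methylene end, the forecast of 2.15 Å for C7-C9 turned out 0.34 Å too short. For scale, the finished ring has a C6-C4 distance of 1.48 Å at the product end of the path and a C7-C9 distance of 1.50 Å.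

How far has each bond come? The bond order of C6-C4 at the transition state, 0.21, and that of C7-C9, 0.21, are about the same. In terms of the change each must make, C6-C4 stands at 18% of its change in bond order at the transition state, and C7-C9 stands at 20% of its change in bond order. The calculation assigns a synchronicity of 0.94 at the transition state. On the relative standing of the two bonds, the blind forecast that C7-C9 would be further along than C6-C4 at the transition state does not hold: at the transition state, C7-C9 and C6-C4 are about equally far along. Inside the partners themselves, the saddle point shows a C4-C9 bond order of 2.73 at the transition state and a C7-N2 bond order of 1.48. The saddle point also has a single imaginary frequency of 346i cm-1. C7-C9 makes up 72% of the stretching of the two forming bonds in the imaginary mode. Where does this place it between reactant and product? The transition state is early, and the path runs in one stage.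

Which partner gives electrons? Between the frontier orbitals, the gap from the HOMO of partner A to the LUMO of partner B at B3LYP-D3(BJ)/def2-SVP, 6.5 eV, and the gap from the HOMO of partner B to the LUMO of partner A at B3LYP-D3(BJ)/def2-SVP, 6.4 eV, are about the same.

How high is the step? What follows is free energy (low modes after Grimme, 1 M) at ωB97M-V/def2-TZVP on geometries from B3LYP-D3(BJ)/def2-SVP in the gas phase, with each barrier counted from the complex of the two partners, wherever nothing else is named. For the height of the step, the calculation arrives at a barrier that comes to 12.8 kcal/mol above the complex of the two partners, in free energy (low modes after Grimme, 1 M) at ωB97M-V/def2-TZVP//B3LYP-D3(BJ)/def2-SVP in the gas phase. The blind forecast of 10.0 kcal/mol for the barrier in free energy (low modes after Grimme, 1 M) above the complex of the two partners at ωB97M-V/def2-TZVP//B3LYP-D3(BJ)/def2-SVP in the gas phase turned out 2.8 kcal/mol too low.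

What does it cost to bend each partner into shape? The electronic distortion energy of partner B at B3LYP-D3(BJ)/def2-SVP in the gas phase, 5.1 kcal/mol, is smaller than that of partner A, 9.3 kcal/mol. Opposite these costs stands an electronic interaction energy of -9.4 kcal/mol between the two distorted partners at the transition state at B3LYP-D3(BJ)/def2-SVP in the gas phase.

The step ends at a -85.4 kcal/mol reaction energy between the minima at the two ends of the path, in free energy (low modes after Grimme, 1 M) at ωB97M-V/def2-TZVP//B3LYP-D3(BJ)/def2-SVP in the gas phase.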